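`C(#C[CH2:5][OH:1])C[CH:9]=[O:7]`

The ring of six reacting atoms at the saddle point, C5, H5, C9, O7, H1 and O1, belongs to this step: `C(#C[CH2:5][OH:1])C[CH:9]=[O:7]>>C(#C[CH:5]=[O:1])C[CH2:9][OH:7]`. The steps classed with this one are steps that start from one molecule, taken from two public data sets and computed anew; they share one pattern of bonds with it: a carbon-hydrogen bond forms, a hydrogen-oxygen bond forms, a carbon-hydrogen bond breaks, a hydrogen-oxygen bond breaks, a carbon-oxygen single bond becomes a double bond and a carbon-oxygen double bond becomes a single bond. For the class it counts which bonds change and which of them share an atom, nothing else in the molecule; no member has more than 10 non-hydrogen atoms.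

What is the reactant? The molecule `[O:7]=[CH:9]CC#C[CH2:5][OH:1]` is an unbranched chain of five carbons with a triple bond near its middle and an oxygen-bearing group at each end. At one end stands an aldehyde group: C9 carries one hydrogen and a double bond to O7, and a methylene carbon links it to the triple bond. At the other end stands a primary alcohol: C5 carries H5, another hydrogen and the hydroxyl group O1-H1, and it is bonded directly to the triple bond.

Which bonds change? C5-H5 breaks and C9-H5 forms, with H5 as the atom shared by both. O1-H1 breaks and O7-H1 forms, with H1 as the atom shared by both. O1-C5 rises to a double bond, and C9-O7 drops to a single bond.

What is new in the product? In `[O:1]=[CH:5]C#CC[CH2:9][OH:7]`, C5 is an aldehyde carbon bearing one hydrogen and the double bond to O1, bonded directly to the triple bond, while C9 is a methylene carbon bearing the former H5 and the hydroxyl group O7-H1, at the end of the chain.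

In this class one molecule passes through the saddle point; its barriers here are measured from the minimum at the reactant end of the path, at B3LYP-D3(BJ)/def2-SVP, on that level's own geometries and harmonic frequencies, the gas ideal at 1 atm, 298.15 K. A Gibbs free energy of activation adds to the electronic barrier the changes in zero-point energy, thermal enthalpy and, times minus the temperature, entropy. This step's barrier: 68.5 kcal/mol in electronic energy, 67.5 kcal/mol in free energy; the correction is -1.0 kcal/mol. 76 of this class's steps give a median correction of -3.2 kcal/mol; their middle four fifths span -4.3 kcal/mol to -2.5 kcal/mol; the step told here lies over that range. A margin of 1.1 kcal/mol around the electronic barrier less 3.2 kcal/mol took in at least four in five of these steps: keep it for a further step. The rule's answer for this step is 65.3 kcal/mol, the calculated barrier 67.5 kcal/mol; they part by 2.2 kcal/mol: outside the margin. This step's electronic barrier is better taken from ωB97M-V/def2-TZVP, which on the same geometries gives 76.4 kcal/mol.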